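What exactly changes, atom by atom, when this tetrazole gives up dinitrogen?

Start with the drawing, `c1ccc(-[n:1]2[n:2][n:4][c:8](C3CC3)[n:5]2)cc1>>c1ccc([N-:1][N+:5]#[C:8]C2CC2)cc1.[N:2]#[N:4]`, and with the groups around the reacting atoms: a phenyl ring sits on N1, a cyclopropyl ring sits on C8, and N2, N4 and N5 carry no group at all. As drawn, from left to right, this step is a loss of dinitrogen from a 2-substituted tetrazole to a nitrile imine.

The reactant `c1ccc(-[n:1]2[n:2][n:4][c:8](C3CC3)[n:5]2)cc1` has a five-membered ring of four nitrogens and one carbon. Starting from the nitrogen with the phenyl ring, the ring runs N1, N2, N4, C8, N5, and N5 closes back onto N1. Two of these ring bonds break: C8-N4 and N1-N2. The pair N2 and N4 leaves as `[N:2]#[N:4]`, dinitrogen, with N2-N4 drawn as a triple bond. The other product, `[C:8](#[N+:5][N-:1]c1ccccc1)C1CC1`, is an open chain running from the phenyl ring through N1, N5 and C8 to the cyclopropyl ring. In this chain N1 carries a formal negative charge, N5 carries a formal positive charge, and C8-N5 is drawn as a triple bond. No two atoms that stand apart in the reactant are joined on the product side. C8 now has two neighbours, N5 and a carbon of the cyclopropyl ring.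

Electronic energies in the gas phase are used throughout; reaction energies are differences between the separate, relaxed molecules of the two sides; one set of geometries, optimised at B3LYP-D3(BJ)/def2-SVP, serves both levels. From B3LYP/def2-SVP to B3LYP-D3(BJ)/def2-SVP this step's reaction energy goes from 18.2 kcal/mol to 21.9 kcal/mol: a shift of +3.7 kcal/mol. For this class (274 counted steps), the median shift is +3.6 kcal/mol, with eight of ten between +2.9 kcal/mol and +4.3 kcal/mol; among those counted, this step lies inside that span. On a further step of the class, its reaction energy at B3LYP/def2-SVP plus 3.6 kcal/mol stands for the one at B3LYP-D3(BJ)/def2-SVP, give or take 0.7 kcal/mol (how far that span reaches from its median); what the margin covers is the shift's spread among the counted steps, not the error of either level. On this step: 18.2 kcal/mol plus 3.6 kcal/mol gives 21.8 kcal/mol; the value computed at B3LYP-D3(BJ)/def2-SVP is 21.9 kcal/mol, a gap of 0.1 kcal/mol, inside the margin.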